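Let us start with what is drawn. The reactant is `C[NH:7][O:8][C:3](C)(C)[NH2:6]`. C3 carries two methyl groups, the amino nitrogen N6 and the oxygen O8. On the other side of O8 sits N7, which carries a methyl group and the hydrogen H7. The products are `C/[N:7]=[O+:8]/[C-:3](C)C` and ammonia, `[NH3:6]`. As drawn, the product that keeps the oxygen has a negative formal charge on C3 and a positive one on O8, with a double bond between N7 and O8. To get there, N7-H7 breaks, N6-H7 forms, and C3-N6 breaks. The reacting atoms N7, H7, N6, C3 and O8 close a ring of five at the transition state.

What would one expect from these drawings alone? The forecaster reasoned that the fragment left behind is a poorly stabilised, charge-separated species. It reasoned that the methyl groups on C3 would hurt a carbanion there. The forecaster concluded that the product should be costly, and that the transition state should therefore be late and the barrier should be high. On the sequence, the forecaster thought that N6 would act as a base toward the nearby H7. It expected the proton to move over first, making an ammonium-like leaving group, and it expected the carbon-nitrogen bond to give way only then. The forecaster pictured a path that would run in two stages through a single transition state.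

Now we walk along the path, and we need two conventions on the board. On energies, what follows is electronic energy at B3LYP-D3(BJ)/def2-SVP in the gas phase wherever nothing else is named, with each barrier counted from the minimum at the reactant end of the path. On bonding, by bond order is meant the Wiberg bond order in the IAO basis, by charge the IAO charge.

We stop where the hydrogen sits between its two nitrogens and look at all three bonds there: 49% into the stretch of the path in which the bonds change, the electronic energy at B3LYP-D3(BJ)/def2-SVP in the gas phase stands at 49.2 kcal/mol above the minimum at the reactant end of the path; N6-H7 is 1.13 Å long (bond order 0.65), C3-N6 is 1.91 Å long (0.52), N7-H7 is 1.61 Å long (0.27). How do the two bonds to H7 relate to each other? The calculation gives a plain answer: along the path N6-H7 and N7-H7 change together. For the bond from C3 to the leaving nitrogen, C3-N6 is half changed at 50% of the stretch of the path in which the bonds change.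

Where is the top? According to the calculation, the transition state comes at 59% of that stretch. On its position: the blind forecast that the transition state would be late holds: judged by how far the bond changes have come, the transition state is late. The calculation gives for the height a barrier of 50.1 kcal/mol in electronic energy above the minimum at the reactant end of the path at B3LYP-D3(BJ)/def2-SVP in the gas phase. On the same geometries the second level gives a barrier of 55.2 kcal/mol in electronic energy above the minimum at the reactant end of the path at ωB97M-V/def2-TZVP//B3LYP-D3(BJ)/def2-SVP in the gas phase. On the height, the blind forecast of 48.0 kcal/mol for the barrier in electronic energy above the minimum at the reactant end of the path at B3LYP-D3(BJ)/def2-SVP in the gas phase came out 2.1 kcal/mol too low.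

Beyond the top, the thing to watch is the distance between C3 and the departing ammonia, along with what remains between N7 and H7: 76% into the stretch of the path in which the bonds change, the electronic energy at B3LYP-D3(BJ)/def2-SVP in the gas phase stands at 48.9 kcal/mol above the minimum at the reactant end of the path; N6-H7 is 1.05 Å long (bond order 0.80), C3-N6 is 2.19 Å long (0.22), N7-H7 is 1.87 Å long (0.13).

That leaves two of the forecaster's calls. On the shape of the path, the blind forecast that the path would run in two stages does not hold: the path has a single stage. On the sequence of proton transfer and departure, the forecast that N6-H7 would change before C3-N6 along the path has the numbers leaning in its favour: they put N6-H7 ahead, though not by enough on every measure for a firm call.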